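Start with what you can read off the drawing, the groups on and next to the reacting atoms, in this reaction: `[H]/N=[C:6](/N)[C:9](C)(C)[C-:4]=[NH2+:5]>>[H]/N=[C:6](/N)[C:4]([NH2:5])=[C:9](C)C`. In this step, as in every member of its class, a carbon-carbon bond forms, a carbon-carbon bond breaks, a carbon-carbon single bond becomes a double bond and a carbon-nitrogen double bond becomes a single bond; the members are steps that start from one molecule, all from a public data set and recomputed here. The sorting looks at the changing bonds and at which of them share an atom, at nothing beyond in the molecule; the members hold up to 9 non-hydrogen atoms.

What do you see at the reacting atoms of the reactant, `[H]/N=[C:6](/N)[C:9](C)(C)[C-:4]=[NH2+:5]`? It carries two formal charges on neighbouring atoms: a minus on C4 and a plus on N5, with a double bond between them. N5 bears two hydrogens. C4 bears no hydrogen at all, and its only neighbours are N5 and C9. What stands next to C4? C9 is a carbon with four carbon neighbours: C4, C6 and two methyl groups. And C6? It is the carbon of an amidine group, with a double bond to an imine nitrogen, a single bond to an amino nitrogen and a single bond to C9.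

Which bonds change? C6-C9 breaks and C4-C6 forms. C4-N5 drops to a single bond, and C4-C9 rises to a double bond. Where do the reacting atoms meet? At the saddle point C4, C6 and C9 form a three-membered ring, and N5 lies outside it. What is new in the product, `[H]/N=[C:6](/N)[C:4]([NH2:5])=[C:9](C)C`? C4 now bears the amidine group, through C6, and N5 is an amino group on C4. The formal charges are gone, and C9 has C4 and two methyl groups as its neighbours.

In this class one molecule passes through the saddle point; level, geometries and harmonic frequencies: B3LYP-D3(BJ)/def2-SVP; an ideal gas, 298.15 K, 1 atm; barriers count from the minimum at the reactant end of the path. A Gibbs free energy of activation adds to the electronic barrier the changes in zero-point energy, thermal enthalpy and, times minus the temperature, entropy. In free energy the barrier of this step reads 29.2 kcal/mol, in electronic energy 30.8 kcal/mol: they differ by the correction, -1.6 kcal/mol. Among 114 steps of this class the correction runs from -2.2 kcal/mol to -0.5 kcal/mol in four cases of five, with -1.3 kcal/mol as its median; the step told here lies inside that range. With 1.3 kcal/mol taken off, the electronic barrier met the barrier in free energy within 0.9 kcal/mol in at least four of five counted steps; the same serves for a further step of the class. What the median correction gives here, 29.5 kcal/mol, misses the computed 29.2 kcal/mol by 0.3 kcal/mol: inside the margin.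

How often such an estimate holds was counted on some computed cases of the class; for further cases it may hold less often.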